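Bonds to make and break in `Br[C:5]#[N+:2][O-:6].FC(F)(F)[CH:8]=[O:3]>>FC(F)(F)[C@H:8]1[O:6][N:2]=[C:5](Br)[O:3]1`: C5-O3 and O6-C8 form, O3-C8 drops to a single bond, and C5-N2, triple on the left, is double on the right. No atom leaves either molecule. The step drawn here, read from left to right, is a 1,3-dipolar cycloaddition of a nitrile oxide to a carbonyl group.

The nitrile oxide is a short chain: bromine on C5, C5 triple-bonded to N2, and N2 singly bonded to O6. As drawn, N2 carries a formal plus charge and O6 a formal minus charge. The two reacting ends of this molecule are C5 and O6, with N2 between them.

The other molecule is trifluoroacetaldehyde. Its C8 holds one hydrogen and a trifluoromethyl group and is double-bonded to O3, so the reacting pair on this side is C8 and O3. The pairing as drawn puts C5 on O3 and O6 on C8. At the saddle point the five reacting atoms, C5, N2, O6, C8 and O3, form a ring.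

The product has a new five-membered ring containing N2, C5, C8 and two oxygens, O3 and O6, both bonded to C8. Its formal charges are gone. C5 now bears bromine, O3 and the double bond to N2. C8 now bears hydrogen, the trifluoromethyl group, O3 and O6. C8 is drawn as a stereocentre with one configuration.

Both barriers are electronic energies in the gas phase, counted from the separated molecules, on geometries from B3LYP-D3(BJ)/def2-SVP. This step's barrier reads 4.6 kcal/mol at B3LYP-D3(BJ)/def2-SVP and 6.7 kcal/mol at B3LYP-D3(BJ)/def2-TZVP, a move by +2.1 kcal/mol. The class's own record, 47 steps computed alike: a median move of +2.7 kcal/mol, eight of ten from +1.5 kcal/mol to +3.6 kcal/mol: this step lies inside that span. A next step of this class computed alike: its barrier at B3LYP-D3(BJ)/def2-SVP plus the class's median, give or take 1.2 kcal/mol, is what to expect at B3LYP-D3(BJ)/def2-TZVP: it held in eight of ten or more of these steps. For this step too the sum came within the allowance: 7.3 kcal/mol, 0.6 kcal/mol from its barrier at B3LYP-D3(BJ)/def2-TZVP; without the median added the miss is 2.1 kcal/mol; this step is one of the 47 steps counted.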